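Look at the two molecules on the board, `[CH2:2]=[CH:3][CH2:5][C@H:6]([CH:8]=[CH2:9])Oc1ccccc1` and `[CH2:2]=[CH:3][CH2:5][C@@H:6]([CH:8]=[CH2:9])C(F)F`. Walk along the chain of reacting atoms: C2, C3, C5, C6, C8, C9. C2-C3 and C8-C9 are drawn as double bonds at the two ends, and C5-C6 is the single bond in the middle. What must happen? C2-C9 forms, C5-C6 breaks, C3-C5 rises to a double bond and C6-C8 rises to a double bond, while C2-C3 and C8-C9 drop to single bonds.

Now, where is the change? It sits on C6, an atom that loses a bond. One molecule carries a phenoxy group there, the other a difluoromethyl group. Call them the phenoxy member and the difluoromethyl member. In each product, you will find the group standing on the new C6-C8 double bond.

What would you expect from the structures alone? The forecaster reasoned that the lone pair on the phenoxy oxygen would donate into the radical character developing on C6 as C5-C6 lengthened. The forecaster thought the oxygen would weaken C5-C6 already in the reactant. It also reasoned that the oxygen would end up conjugated with the new double bond. The difluoromethyl group was thought to offer no such lone pair. The forecaster expected only a small effect on the barrier from that group. The forecaster concluded that the phenoxy member would have the lower barrier and that a definite gap would separate the two.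

Unless something else is named, an energy here is an electronic energy at ωB97M-V/def2-TZVP on geometries from B3LYP-D3(BJ)/def2-SVP in the gas phase, and a barrier is counted from the reactant at its lowest located minimum. The blind forecast that the phenoxy member would have the lower barrier does not hold: the barrier in electronic energy above the reactant at its lowest located minimum at ωB97M-V/def2-TZVP//B3LYP-D3(BJ)/def2-SVP in the gas phase for the difluoromethyl member, 37.8 kcal/mol, is lower than that for the phenoxy member, 39.0 kcal/mol. On the size of the gap, the blind forecast of 3.0 kcal/mol for the gap by which the phenoxy member would lie below the other, both barriers taken in electronic energy above the reactant at its lowest located minimum at ωB97M-V/def2-TZVP//B3LYP-D3(BJ)/def2-SVP in the gas phase, came out 4.2 kcal/mol too large. In the calculation, the barrier in electronic energy above the reactant at its lowest located minimum at ωB97M-V/def2-TZVP//B3LYP-D3(BJ)/def2-SVP in the gas phase of the difluoromethyl member lies 1.2 kcal/mol below that of the phenoxy member.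

Now open up the two transition states, and do the comparing yourself. Charges are IAO charges and bond orders are Wiberg bond orders in the IAO basis, at B3LYP-D3(BJ)/def2-SVP. The group stands on C6. What charge sits on that atom? The charge on C6 at the transition state of the phenoxy member, 0.08 e, is more positive than that at the transition state of the difluoromethyl member, -0.16 e. And at the other end of the breaking bond? The charge on C5 at the transition state of the difluoromethyl member, -0.25 e, is more positive than that at the transition state of the phenoxy member, -0.28 e.

What about the bonds themselves? The two members are about the same in the mean share of their change in bond order that the two forming and breaking bonds have made, the charge on C2 and the charge on C9, all at the transition state. How evenly do they change? The calculation gives a synchronicity of 0.89 at the transition state of the phenoxy member, beside a synchronicity of 0.94 at the transition state of the difluoromethyl member. Where along the path does the saddle point sit? The transition state is central in both members.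

Where does the step end? The reaction energy in electronic energy between the separate, relaxed molecules of the two sides at ωB97M-V/def2-TZVP//B3LYP-D3(BJ)/def2-SVP in the gas phase for the phenoxy member, -1.2 kcal/mol, is lower than that for the difluoromethyl member, 0.1 kcal/mol.

Finally, what about the method that supplied the geometries? The barrier in electronic energy above the reactant at its lowest located minimum at B3LYP-D3(BJ)/def2-SVP in the gas phase for the phenoxy member, 31.8 kcal/mol, and that for the difluoromethyl member, 31.4 kcal/mol, are about the same.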